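Student: In `C[C:1](C)=[C:2]=O.CC(=O)[C:4]#[CH:8]>>CC(=O)[C:4]1=[CH:8][C:1](C)(C)[C:2]1=O`, which bonds change, and what barrier comes with the step?

Tutor: Two bonds have to be made, C1-C8 and C2-C4, and C1-C2 drops to a single bond and the triple bond C4-C8 becomes a double bond. The step drawn here, read from left to right, is a [2+2] cycloaddition of a ketene with an alkyne to a cyclobutenone. The ketene `C[C:1](C)=[C:2]=O` is the left-hand molecule. Its C1 carries two methyl groups and is double-bonded to C2, and C2 is double-bonded to an oxygen atom and has no other neighbour. The alkyne `[CH:8]#[C:4]C(C)=O` is its partner. C8, at one end of the triple bond, bears a hydrogen, and C4, at the other end, bears an acetyl group, a carbonyl group with a methyl group of its own. In the product `CC(=O)[C:4]1=[CH:8][C:1](C)(C)[C:2]1=O`, the new bonds close a four-membered ring: the ring carbonyl carbon C2 stands beside C4, the carbon with the acetyl group, and C1, with its two methyl groups, stands beside C8, the carbon with the hydrogen. Every barrier is taken from the separated molecules; one level serves throughout, B3LYP-D3(BJ)/def2-SVP, and the energies are electronic; the geometries are those optimised in the gas phase, and a solvent model enters by single-point energies on them. This step's barrier is 20.4 kcal/mol in the gas phase and 19.8 kcal/mol in a conductor-like polarizable continuum model of acetonitrile; the shift with the change of medium is -0.6 kcal/mol. Taking the 80 counted steps of the class together, the median shift of the barrier is -1.7 kcal/mol; eight of ten lie between -3.2 kcal/mol and -0.4 kcal/mol; this step belongs to those counted and lies within that span. When a further step of the class is taken up, the estimate of the barrier in the conductor-like model of acetonitrile is the value in the gas phase less 1.7 kcal/mol; the margin on that is 1.5 kcal/mol, the span's greatest distance from the median; that margin is on the change of medium alone; with 1.5 kcal/mol of margin on 1.7 kcal/mol, eight cases of ten share the sign of the shift, while its size runs from -3.2 kcal/mol to -0.4 kcal/mol. Worked through for this step, 20.4 kcal/mol less 1.7 kcal/mol equals 18.7 kcal/mol; computed in the conductor-like model of acetonitrile, the barrier is 19.8 kcal/mol; the gap, 1.1 kcal/mol, lies inside the margin; had nothing been taken off, only 0.6 kcal/mol would lie between the two: this step is served better without the rule.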